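`CC(C)O[C:3]1=[C:5](Cl)[CH2:4][S:2](=O)(=O)[CH2:1]1`

Start with what the drawing gives you: an isopropoxy group attached through its oxygen to C3, a chlorine atom on C5, and a double bond between these two ring carbons, all in this reaction: `CC(C)O[C:3]1=[C:5](Cl)[CH2:4][S:2](=O)(=O)[CH2:1]1>>CC(C)O[C:3]([C:5](Cl)=[CH2:4])=[CH2:1].O=[S:2]=O`. What stands next to them? On the side of the isopropoxy group you find the methylene carbon C1, on the side of the chlorine the methylene carbon C4, and both of these are bonded to the sulfur S2, which carries two oxygen atoms. Count the ring on the left and you get five atoms: C3, C5, C4, S2 and C1. The two methylene carbons are different neighbours of sulfur as drawn: C1 is attached to C3, and C4 is attached to C5.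

Now read the right side. What has become of the sulfur? It stands apart from the carbon framework as sulfur dioxide, with its two oxygen atoms still on it. What remains is an open chain of four carbons, C1, C3, C5 and C4 in that sequence, a diene with a methylene group at each end, and the isopropoxy group and the chlorine have stayed on C3 and C5. So you can list the work of this one step. Two bonds break, C4-S2 and C1-S2, and no bond forms anywhere. Within the chain, C4-C5 rises to a double bond, C3-C1 rises to a double bond, and C5-C3 drops to a single bond. How high is the barrier for this step?

Energies are electronic, at B3LYP-D3(BJ)/def2-SVP; the barrier is counted from the minimum at the reactant end of the path; each number in a solvent rests on single points at the gas-phase geometries and is set against the gas phase; 0.5 kcal/mol or less counts as about the same. For this step the calculation gives a barrier of 18.2 kcal/mol in the gas phase. Acetonitrile lowers the barrier by 0.3 kcal/mol in the conductor-like model and lowers it by 0.2 kcal/mol in SMD: both count as about the same as in the gas phase. Toluene leaves the barrier unchanged to the tenth of a kcal/mol in the conductor-like model and raises it by 0.1 kcal/mol in SMD: both count as about the same as in the gas phase. Acetonitrile and toluene leave the barrier about where the other does, 0.3 kcal/mol apart, both in the conductor-like model. Charges are IAO charges. The labelled atoms are the two methylene carbons C1 and C4, the sulfur S2, and the ring carbons C3 and C5; at them C4-S2 breaks, C1-S2 breaks, C4-C5 rises to a double bond, C3-C1 rises to a double bond, and C5-C3 drops to a single bond. At the transition state the labelled atoms bear 0.53 e less charge, signs aside, than at the reactant end of the path. In every 100 steps computed alike whose labelled atoms bear over 0.10 e less charge, signs aside, at the transition state, acetonitrile in the conductor-like model lowers the barrier in 31, raises it in 31 and leaves it about the same in 38: this step belongs to the 38 with about the same barrier; in SMD acetonitrile leaves this step's barrier about the same. On the same geometries the more reliable ωB97M-V/def2-TZVP gives this step a gas-phase barrier of 32.4 kcal/mol.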